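`CC(=O)[N-:2][N+:6](C)=[CH2:8].C/[CH:4]=[CH:7]/C=O`

The bonds to track are C8-C7, N2-C4, C8-N6 and C7-C4, all read off this reaction: `CC(=O)[N-:2][N+:6](C)=[CH2:8].C/[CH:4]=[CH:7]/C=O>>CC(=O)[N:2]1[N:6](C)[CH2:8][C@@H:7](C=O)[C@@H:4]1C`. The step drawn here, read from left to right, is a 1,3-dipolar cycloaddition of an azomethine imine to an alkene.

The azomethine imine is `[CH2:8]=[N+:6](C)[N-:2]C(C)=O`. Its reacting backbone is three atoms long: N2, N6 and C8. N2 carries the formal negative charge and an acetyl group. N6 carries the formal positive charge and a methyl group, and it is double-bonded to C8. C8 is a methylene end with two hydrogens.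

The alkene is `C/[CH:4]=[CH:7]/C=O`, an aldehyde with a trans double bond between C4 and C7. C4 bears a methyl group and one hydrogen. C7 bears the formyl group and one hydrogen.

Two bonds form. C8-C7 joins the methylene end of the azomethine imine to the alkene carbon with the formyl group. N2-C4 joins the acetylated nitrogen to the alkene carbon with the methyl group. No bond breaks outright: C8-N6 drops to a single bond, and C7-C4 drops to a single bond. The nitrogen-nitrogen bond is drawn single on both sides. The transition state of this step is exo, with the formyl group s-trans to the C7-C4 double bond.

The new ring in `CC(=O)[N:2]1[C@@H:4](C)[C@H:7](C=O)[CH2:8][N:6]1C` has five members: N2, N6, C8, C7 and C4. The product carries no formal charges, and C7 and C4 are now stereocentres, still holding the formyl and methyl groups.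

The geometries come from B3LYP-D3(BJ)/def2-SVP; the barriers, electronic energies in the gas phase, count from the separated molecules. 14.6 kcal/mol at B3LYP/def2-SVP, 4.4 kcal/mol at B3LYP-D3(BJ)/def2-SVP: this step's barrier moves by -10.2 kcal/mol between the two. Over 95 steps of the class, computed alike, that change has a median of -9.6 kcal/mol; its middle eight tenths run from -10.3 kcal/mol to -8.2 kcal/mol: this step lies inside that span. In eight of ten or more of these steps the class's median, added to the barrier at B3LYP/def2-SVP, gave the barrier at B3LYP-D3(BJ)/def2-SVP to within 1.4 kcal/mol: on a next step of the class computed alike allow for that much. Held against this step: the sum, 5.0 kcal/mol, lies 0.6 kcal/mol from the barrier at B3LYP-D3(BJ)/def2-SVP, 4.4 kcal/mol: inside the allowance.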